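How far does a group on a benzyl ring reach into a rearrangement that takes place among the atoms around a nitrogen? The case is the step `Fc1cccc(C[N+:4]([B-:1](F)(F)[CH2:7][CH:9]=[CH2:5])=[CH2:6])c1>>Fc1cccc(C[N:4]([B:1](F)F)[CH2:6][CH2:5][CH:9]=[CH2:7])c1`, given for the 3-fluorophenyl member, and its partner `N#Cc1cccc(C[N+:4]([B-:1](F)(F)[CH2:7][CH:9]=[CH2:5])=[CH2:6])c1>>N#Cc1cccc(C[N:4]([B:1](F)F)[CH2:6][CH2:5][CH:9]=[CH2:7])c1`, the 3-cyanophenyl member. In the reactant `Fc1cccc(C[N+:4]([B-:1](F)(F)[CH2:7][CH:9]=[CH2:5])=[CH2:6])c1`, B1 bears two fluorines and an allyl group and is bonded to N4, and N4 is doubly bonded to the methylene carbon C6. The drawn charges are negative on B1 and positive on N4. In the step, C5-C6 forms and C7-B1 breaks; C9-C7 rises to a double bond, while C5-C9 and N4-C6 each drop to a single bond. In the product `[CH2:7]=[CH:9][CH2:5][CH2:6][N:4](Cc1cccc(F)c1)[B:1](F)F`, boron keeps its two fluorines and stays bonded to nitrogen, the drawn charges are gone, and the chain on nitrogen runs through C6, C5 and C9 to a terminal C7. At the saddle point the reacting atoms form a ring of six atoms, with a chair shape in each member.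

The members differ in one group on the phenyl ring: a fluorine in one, a cyano group in the other. That ring is attached to a methylene carbon bonded to N4. The group therefore stands neither on an atom that gains or loses a bond nor on a neighbour of one. Does the exchange reach the barrier at all? Does it alter the saddle point? Does it alter the end of the step?

What follows is electronic energy at ωB97M-V/def2-TZVP on geometries from B3LYP-D3(BJ)/def2-SVP in the gas phase, with each barrier counted from the reactant at its lowest located minimum, wherever nothing else is named. On the barrier, from the 3-fluorophenyl member to the 3-cyanophenyl member the barrier in electronic energy above the reactant at its lowest located minimum at ωB97M-V/def2-TZVP//B3LYP-D3(BJ)/def2-SVP in the gas phase goes down by 1.8 kcal/mol, from 9.2 kcal/mol to 7.4 kcal/mol.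

The two saddle points come next. The bond orders are of Wiberg's kind, in the IAO basis, at B3LYP-D3(BJ)/def2-SVP. As to position along the path, the transition state is early in both members. C6 is bonded to N4, the atom that carries the benzyl group, and the question starts there. How far has C5-C6 come in each member? How far has C7-B1 gone, at the opposite side of the ring? How evenly do the two change? In the calculation, the two members are about the same in the mean share of their change in bond order that the two forming and breaking bonds have made, the share of its change in bond order that C5-C6 has made, the share of its change in bond order that C7-B1 has made and the synchronicity, all at the transition state.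

The end of the step offers a contrast between the members: the reaction energy in electronic energy between the reactant and the product, each at its lowest located minimum at ωB97M-V/def2-TZVP//B3LYP-D3(BJ)/def2-SVP in the gas phase for the 3-cyanophenyl member, -26.4 kcal/mol, is lower than that for the 3-fluorophenyl member, -24.9 kcal/mol. A second comparison of the two barriers stands beside the first: the barrier in electronic energy above the reactant at its lowest located minimum at B3LYP-D3(BJ)/def2-SVP in the gas phase for the 3-fluorophenyl member, 5.1 kcal/mol, and that for the 3-cyanophenyl member, 4.8 kcal/mol, are about the same.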